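Exam question: trace the reaction `N#Cc1cccc([C@H:2]2[CH:5]=[CH:3][CH2:1][S@@:4](=O)[O:7]2)c1>>N#Cc1cccc(/[CH:2]=[CH:5]\[CH:3]=[CH2:1])c1.O=[S:4]=[O:7]` from the reactant end of its path to the product end.

The answer starts with the ring of six atoms in which the bonds change: C2, C5, C3, C1, S4 and O7, closed by the bond from O7 back to C2. C2 carries a hydrogen and the benzene ring with its cyano group, C5 and C3 share the double bond of the ring, C1 is a methylene group, and S4 carries one oxygen outside the ring besides its bonds to C1 and O7.

The step drawn here, read from left to right, is a retro-hetero-Diels-Alder loss of sulfur dioxide from a sultine to a diene.

Two bonds break, C1-S4 and C2-O7, the two links that hold S4 and O7 to the carbon chain. The four carbons C1, C3, C5 and C2 stay joined and make up the diene `[CH2:1]=[CH:3]/[CH:5]=[CH:2]\c1cccc(C#N)c1`, while S4, O7 and the outer oxygen leave as sulfur dioxide, `O=[S:4]=[O:7]`. Within the chain, C1-C3 rises to a double bond, C5-C2 rises to a double bond and C3-C5 drops to a single bond. O7-S4 rises to a double bond. The benzene ring stays on C2, at one end of the diene.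

To follow the path, two conventions are needed. What follows is electronic energy at B3LYP-D3(BJ)/def2-SVP in the gas phase wherever nothing else is named, with each barrier counted from the minimum at the reactant end of the path. The path computed for this step runs through the exo saddle point. The bond orders are of Wiberg's kind, in the IAO basis.

The atoms to watch are C1 and S4 on one side of the ring and C2 and O7 on the other. At 27% of the stretch of the path in which the bonds change the electronic energy at B3LYP-D3(BJ)/def2-SVP in the gas phase is 16.1 kcal/mol above the minimum at the reactant end of the path, with C1-S4 at 2.16 Å (bond order 0.58), C2-O7 at 1.81 Å (0.59).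

Where does the transition state lie? The transition state lies at 41% of the stretch of the path in which the bonds change.

What do C1-S4 and C2-O7 look like there? At 41% of the stretch of the path in which the bonds change the electronic energy at B3LYP-D3(BJ)/def2-SVP in the gas phase is 18.4 kcal/mol above the minimum at the reactant end of the path, with C1-S4 at 2.27 Å (bond order 0.44), C2-O7 at 1.99 Å (0.38).

How high is the barrier? In the calculation the step has a barrier in electronic energy above the minimum at the reactant end of the path at B3LYP-D3(BJ)/def2-SVP in the gas phase that comes to 18.4 kcal/mol, and beside it stands a barrier in electronic energy above the minimum at the reactant end of the path at ωB97M-V/def2-TZVP//B3LYP-D3(BJ)/def2-SVP in the gas phase that comes to 24.5 kcal/mol.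

How far have the bond changes come at this saddle point? Judged by how far the bond changes have come at the transition state, 54% on average (under 40% early, over 60% late), the transition state is central; the per cent of the stretch says where it lies on the way, which is another measure. Along the path the bonds change in one stage.

The bonds to look at again beyond the saddle point are C1-S4 and C2-O7. At 98% of the stretch of the path in which the bonds change the electronic energy at B3LYP-D3(BJ)/def2-SVP in the gas phase is 8.7 kcal/mol above the minimum at the reactant end of the path, with C1-S4 at 2.74 Å (bond order 0.11), C2-O7 at 2.58 Å (0.04). At 98% of that stretch the path is not yet at its end: the energy there lies 2.9 kcal/mol above the minimum at the product end of the path. The step has a 5.8 kcal/mol reaction energy in electronic energy between the minima at the two ends of the path at B3LYP-D3(BJ)/def2-SVP in the gas phase.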